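The forecaster could see two drawn structures and the list of bonds that change, and nothing from the calculation itself. The starting material is `O[CH:2]1N2[CH:4]=[CH:6][CH:3]21`. In it C2 carries the hydroxyl group and shares a three-membered ring with the nitrogen and C3. C3 also belongs to a four-membered ring made up of the nitrogen, C4, C6 and C3 itself, with the double bond drawn between C4 and C6. The product is `O[CH2:2]N1[CH:4]2[CH:6]=[C:3]12`. Here C2 has become a hydroxymethyl carbon hanging on nitrogen. The nitrogen, C3 and C4 make one three-membered ring, and C3, C4 and C6 make another, now with the double bond drawn between C3 and C6. To get from one to the other, C2-C3 breaks and C3-H3 breaks, while C2-H3 forms and C4-C3 forms.

From the product's two fused small rings the forecaster reasoned that the step would cost energy. It reasoned that a step of this kind should have a transition state resembling the product, that is, a late one. The hydrogen was expected to sit roughly between its two carbons but closer to its destination C2 than to its origin C3. The forecaster argued that a hydrogen migrating across a breaking carbon-carbon bond would get no help from any charge, and that the single-bond skeleton would have to distort severely. It thought that the hydroxyl group on C2 and the nitrogen lone pair could give only small help, and it expected a demanding barrier.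

Now to what was computed, starting with the geometry around the moving hydrogen. On the receiving side the saddle point has C2-H3 at 1.26 Å at the transition state, against C2-H3 at 1.11 Å at the product end of the path. The blind forecast of 1.32 Å for C2-H3 at the transition state is 0.06 Å longer than the calculated value and counts as a hit. On the side the hydrogen leaves, the starting structure shows C3-H3 at 1.09 Å at the reactant end of the path, and at the top of the path the optimised geometry has C3-H3 at 1.52 Å at the transition state. For this second distance, the forecast of 1.42 Å for C3-H3 is 0.10 Å shorter than the calculated value and counts as a hit.

The carbon skeleton comes next. The ring bond that opens is found as C2-C3 at 2.06 Å, and the ring bond that closes as C4-C3 at 2.01 Å.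

How far has each bond come? A word on bookkeeping: the bond orders are of Wiberg's kind, in the IAO basis and the charges are IAO charges, at B3LYP-D3(BJ)/def2-SVP. For the hydrogen transfer, C2-H3 stands at 63% of its change in bond order at the transition state, and C3-H3 stands at 66% of its change in bond order. For the skeleton, C2-C3 stands at 74% of its change in bond order, whereas C4-C3 stands at 24% of its change in bond order. In sequence, along the path C4-C3 lags behind C2-C3. Over the whole set, on average the four forming and breaking bonds stand at 57% of their change in bond order at the transition state. On where the saddle point lies, the blind forecast that the transition state would be late does not hold: the transition state is central.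

That leaves the height of the climb. The convention is this: unless something else is named, an energy here is an electronic energy at ωB97M-V/def2-TZVP on geometries from B3LYP-D3(BJ)/def2-SVP in the gas phase, and a barrier is counted from the minimum at the reactant end of the path. The end points are separated by a 45.8 kcal/mol reaction energy in electronic energy between the minima at the two ends of the path at ωB97M-V/def2-TZVP//B3LYP-D3(BJ)/def2-SVP in the gas phase. The calculation finds a barrier of 64.8 kcal/mol in electronic energy above the minimum at the reactant end of the path at ωB97M-V/def2-TZVP//B3LYP-D3(BJ)/def2-SVP in the gas phase. Set against that figure, the blind forecast of 55.0 kcal/mol for the barrier in electronic energy above the minimum at the reactant end of the path at ωB97M-V/def2-TZVP//B3LYP-D3(BJ)/def2-SVP in the gas phase lies 9.8 kcal/mol under the calculated value.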